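Which bonds form and which break in each of today's two reactions? The first reaction is `C[CH:7]1[CH2:9][C:6]1(C)[CH:4]=O>>C/[CH:7]=[C:6](/C)[CH2:9][CH:4]=O`, and the second reaction is `C[NH:8][C@@H:2](C)C#N>>C[NH2+:8][C-:2](C)C#N`. Take the ring compound on the left of the first arrow. Its list has four entries: C9-C4 forms, C6-C4 breaks, C7-C9 breaks, and C6-C7 rises to a double bond. That gives you one new bond and two broken ones, with one further bond changing its order. The amine on the left of the second arrow has a list of two: N8-H2 forms and C2-H2 breaks. One hydrogen changes its partner there, and nothing else in the amine changes a bond.

Now read the ring compound atom by atom. It is a cyclopropane, a ring of three carbons: C6, C7 and C9. C7 carries a methyl group and one hydrogen. C9 is the ring's methylene carbon, with two hydrogens. C6 carries no hydrogen at all: a methyl group and a formyl group sit on it, and the carbon of that formyl group is C4. All four bonds of C6 go to carbon atoms. The oxygen on C4 bears no label, and its double bond to C4 appears on both sides of the arrow.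

What does the formyl group do? It leaves C6 and ends on C9, which is the ring neighbour of C6. The ring then opens: C7-C9 is lost, and the link between C6 and C9 is drawn on both sides of the arrow. C7 and C6, the two ring carbons that bore the methyl groups, are now joined by the double bond. Read from the carbonyl end, the product is an open chain: C4, C9, C6, C7, and the methyl group on C7. C9 is now a methylene carbon between the formyl group and the double bond. C6 keeps its methyl group, C7 keeps its methyl group and its hydrogen, and C4 keeps its hydrogen. What is there at the end that was not there at the start is a carbon-carbon double bond; what has gone is the three-membered ring. At the transition state of this reaction the reacting atoms form a ring of four atoms.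

Turn to the amine. N8 carries a methyl group, one hydrogen and C2. C2 carries a methyl group, the cyano group, H2 and N8: four different neighbours, and the drawing gives the centre a fixed configuration. H2 leaves C2 and ends on N8, its neighbour. The link between C2 and N8 is drawn on both sides of the arrow, and so are both methyl groups and the cyano group. At the end N8 carries two hydrogens, a methyl group and C2, and it bears a formal plus charge. C2 has three neighbours, N8, a methyl group and the cyano group, and it bears a formal minus charge. The configuration mark on C2 is gone. What is there at the end that was absent at the start is that pair of formal charges on two bonded atoms; the molecule as a whole is still neutral.

Now lay the two drawings next to each other. Each has one molecule on the left and one on the right, with the same atoms on both sides. Each carries two methyl groups through the reaction. Each has a multiple bond to a heteroatom that comes through untouched, the carbonyl group in one and the cyano group in the other. In each, a group shifts between two atoms that are bonded to one another. The first reaction starts from a ring and the second from an open chain. The first has seven heavy atoms, six carbons and one oxygen; the second has six, four carbons and two nitrogens. What shifts in the first is a carbon group, and in the second a single hydrogen. The first rebuilds its carbon framework and ends uncharged with a new double bond; the second keeps its heavy-atom connections and ends with formal charges. Set side by side, one or more of the bonds that form or break in the second reaction end at a hydrogen atom, in the first reaction none does; both start from one molecule and end as one; the two are paired because their electronic barriers lie within 5.0 kcal/mol, their heavy atoms within three, they share no molecule and are not of one class.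

Count the hydrogens for yourself. The ring compound has ten bonds to hydrogen: three on each methyl group, one on C7, two on C9 and one on C4. The amine has eight: three on each methyl group, one on N8 and one on C2. Both counts are the same again on the right of each arrow.

Each barrier is counted from the minimum at the reactant end of the path; all stand at ωB97M-V/def2-TZVP on geometries from B3LYP-D3(BJ)/def2-SVP in the gas phase. Zero-point and thermal terms come from a frequency calculation at B3LYP-D3(BJ)/def2-SVP, at 298.15 K. From electronic energy to free energy, the first reaction's barrier in kcal/mol reads 75.7 (electronic energy), 72.9 (zero-point energy added), 72.9 (enthalpy), 73.0 (free energy, harmonic, 1 atm), 73.0 (free energy, low modes after Grimme, 1 M). The second reaction's barrier in kcal/mol: electronic energy 71.6; with zero-point energy 67.7; enthalpy 67.9; free energy (harmonic, 1 atm) 67.2; free energy (low modes after Grimme, 1 M) 67.5.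

Each arrow in the two drawings starts from a lone molecule. A move of the standard state from 1 atm to 1 M changes neither free-energy barrier: one species goes in and one saddle point comes out in each reaction. Apart from the standard state, the last step moves the first reaction's barrier by 0.0 and the second's by +0.3 kcal/mol: the low modes' treatment after Grimme.

In electronic energy the first reaction's barrier is the higher by 4.1 kcal/mol, in free energy (low modes after Grimme, 1 M) by 5.5 kcal/mol: the gap has grown by 1.4 kcal/mol. Step by step, the first reaction's barrier less the second's changes by +1.1 with zero-point energy, by -0.2 on the way to enthalpy, by +0.8 on the way to free energy and by -0.3 kcal/mol in the last step: together +1.4 kcal/mol, from +4.1 kcal/mol in electronic energy to +5.5 kcal/mol in free energy (low modes after Grimme, 1 M); a plus raises the first reaction's barrier against the second's. Of the four steps zero-point energy moves the gap most; that step leads in 74 of every 100 pairs of this kind (a hydrogen at the changing bonds in one reaction alone; both from one molecule to one) drawn as this one is, computed alike, in which one step leads at all. Zero-point energy shifts the second reaction's barrier by -3.9 and the first reaction's by -2.8 kcal/mol; 1.1 kcal/mol lies between the two steps, and the lower one is the second reaction's.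

The bond C2-H2, which breaks, sits on the carbon that carries the cyano group and the methyl group, right beside N8 in the second reaction as drawn. In the calculation, the first reaction has ten modes above 2,500 cm-1 in the reactant and ten at the saddle point; the second has eight and seven; in both the first count equals the number of bonds to hydrogen atoms; the second reaction has one such mode fewer at its saddle point and one bond to hydrogen that breaks, C2-H2; the first reaction has none fewer and none that breaks. For the two molecules as drawn, the modes above 2,500 cm-1 move the first reaction's barrier by 0.0 and the second's by -4.5 kcal/mol: the second reaction's part is the lower by 4.5 kcal/mol; all other modes together move the first's by -2.8 and the second's by +0.6 kcal/mol. Put the ring compound beside the amine once more: in this pair, as in 79 of 100 of its kind, the lower zero-point step is that of the reaction with a hydrogen among the atoms whose bonds form or break; here every pair of the kind is counted, whichever step leads, and only the two zero-point steps are compared. The modes above 2,500 cm-1 are the stretches of the bonds to hydrogen; in the second reaction the hydrogen whose bond breaks has no such stretch at the saddle point, and that stretch's zero-point energy comes off the barrier; all other modes together take back 3.4 kcal/mol of the 4.5 kcal/mol that the modes above 2,500 cm-1 put between the two zero-point steps.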